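In `[H]/N=[CH:7]/[N:1](C)[C:9](N)=[O:6]>>[H]/N=[CH:7]/[O:6]/[C:9](N)=[N:1]/C`, N1 carries a methyl group and links C7 to C9, C7 bears one hydrogen and an imine nitrogen with its own hydrogen, and C9 bears an amino group and the doubly bonded O6. This step is classed by the bonds that change in it: a carbon-oxygen bond forms, a carbon-nitrogen bond breaks, a carbon-nitrogen single bond becomes a double bond and a carbon-oxygen double bond becomes a single bond; the other members are steps that start from one molecule, taken from two public data sets and computed anew, that share this pattern. The sorting looks at the changing bonds and at which of them share an atom, at nothing beyond in the molecule; the members hold up to 10 non-hydrogen atoms. The reactant is an open-chain urea in which N1 is the substituted nitrogen. N1 holds no hydrogen, whereas the amino nitrogen on C9 holds two. The chain O6, C9, N1, C7 places O6 three bonds from C7. In the step, C7 passes with its imine nitrogen from N1 to O6: C7-O6 forms and C7-N1 breaks. In the same step, C9-N1 rises to a double bond and C9-O6 drops to a single bond. At the saddle point, C7, O6, C9 and N1 form a ring of four atoms. In the product, O6 bridges C7 and C9, C9 bears the amino group and a double bond to N1, and N1 bears the methyl group with no bond to C7. Both barriers are electronic energies in the gas phase, counted from the minimum at the reactant end of the path, on geometries from B3LYP-D3(BJ)/def2-SVP. At M06-2X/def2-TZVP this step's barrier is 61.4 kcal/mol, at ωB97M-V/def2-TZVP 59.5 kcal/mol: a move by -1.9 kcal/mol. Over 122 steps of the class, computed alike, that change has a median of -2.3 kcal/mol; its middle eight tenths run from -3.6 kcal/mol to -1.6 kcal/mol: this step lies inside that span. An estimate for a next step of the class computed alike: its barrier at M06-2X/def2-TZVP and the class's median on top, 1.3 kcal/mol either way, for the barrier at ωB97M-V/def2-TZVP; eight of ten or more of the counted steps bear that out. This step's own barriers, 61.4 kcal/mol at M06-2X/def2-TZVP and 59.5 kcal/mol at ωB97M-V/def2-TZVP, differ by 1.9 kcal/mol; adding the median gives 59.1 kcal/mol and leaves 0.4 kcal/mol: within the allowance. This step is itself among the 122 steps counted.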